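At the reactant end of the path, every bond stands as drawn on the left of this reaction: `C[CH:4](C(N)[C:3](O)=[O:9])[OH:6]>>C[C:4](C(N)[CH:3](O)[OH:9])=[O:6]`. C4 carries a methyl group, the hydroxyl group O6-H6 and the hydrogen H4, and it is joined to the carbon that bears the amino group. That carbon is joined in turn to C3, the carboxyl carbon, which has a double bond to O9 and a hydroxyl group of its own. On the right of the drawing, C4 is a ketone carbon with a double bond to O6, and C3 carries the former H4 and two hydroxyl groups, one of them O9-H6. So C4-H4 and O6-H6 break, C3-H4 and O9-H6 form, C4-O6 rises to a double bond and C3-O9 drops to a single bond. At the transition state the reacting atoms form a ring of six atoms: C3, H4, C4, O6, H6 and O9.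

For all that comes next, energies are given in electronic energy at B3LYP-D3(BJ)/def2-SVP in the gas phase, unless something else is named, and a barrier is counted from the minimum at the reactant end of the path. Throughout, the bond orders are of Wiberg's kind, in the IAO basis.

Two hydrogens travel here, H4 from carbon to carbon and H6 from oxygen to oxygen. Where along the path does the transition state lie? The transition state lies at 52% of the stretch of the path in which the bonds change. The four bonds to H4 and H6 are the ones to look at: 50% into the stretch of the path in which the bonds change, the electronic energy at B3LYP-D3(BJ)/def2-SVP in the gas phase stands at 63.3 kcal/mol above the minimum at the reactant end of the path; C3-H4 is 1.62 Å long (bond order 0.34), O9-H6 is 1.17 Å long (0.47), C4-H4 is 1.55 Å long (0.43), O6-H6 is 1.28 Å long (0.39).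

How high does the path reach? The calculation finds a barrier in electronic energy above the minimum at the reactant end of the path at B3LYP-D3(BJ)/def2-SVP in the gas phase that comes to 63.5 kcal/mol. Beside it stands a barrier in electronic energy above the minimum at the reactant end of the path at ωB97M-V/def2-TZVP//B3LYP-D3(BJ)/def2-SVP in the gas phase that comes to 67.7 kcal/mol.

How far have the four bonds come at the transition state? The four forming and breaking bonds have made 56% of their change in bond order at the transition state, on average: by that measure (under 40% early, over 60% late) it is central; where it lies on the way, in per cent of the stretch, is another measure.

O6 and C4 are bonded to one another, so the two breaking bonds sit on neighbouring atoms. Do O6-H6 and C4-H4 change together or one after the other? Along the path O6-H6 and C4-H4 change together. Along the path the bonds change in one stage.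

C3 carries no hydrogen on the left of the drawing, while O6-H6 is there from the outset. Which has come further at the transition state, O6-H6 or C3-H4? O6-H6 is further along than C3-H4 at the transition state.

Then C3-H4 and O9-H6 are the bonds to look at, with C4-H4 and O6-H6 beside them: 99% into the stretch of the path in which the bonds change, the electronic energy at B3LYP-D3(BJ)/def2-SVP in the gas phase stands at 32.5 kcal/mol above the minimum at the reactant end of the path; C3-H4 is 1.13 Å long (bond order 0.88), O9-H6 is 0.98 Å long (0.74), C4-H4 is 2.08 Å long (0.02), O6-H6 is 1.61 Å long (0.13). At 99% of that stretch the path is not yet at its end: the energy there lies 19.4 kcal/mol above the minimum at the product end of the path. The calculation gives a 13.1 kcal/mol reaction energy in electronic energy between the minima at the two ends of the path at B3LYP-D3(BJ)/def2-SVP in the gas phase.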